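Let us start with what stands on the whiteboard. One partner is `CC(=O)[C:3]#[N+:5][O-:4]`: C3 carries an acetyl group on one side and is triply bonded to N5 on the other, and N5, formally positive, holds the formally negative O4. The other partner is `C1CC1[C:1]#[CH:7]`: C1 bears a cyclopropyl ring, while C7 is the terminal carbon with a single hydrogen. The product is `CC(=O)[c:3]1[n:5][o:4][c:1](C2CC2)[cH:7]1`.

Reading across the arrow, C3-C7 forms and O4-C1 forms, so the oxygen end meets the carbon with the cyclopropyl group and the carbon next to the acetyl group meets the terminal carbon. At the saddle point the reacting atoms C3, N5, O4, C1 and C7 form a ring of five atoms. We found that geometry, and the minima on both sides of it, at B3LYP-D3(BJ)/def2-SVP; every other level we write down is a single point on those structures.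

What do we want to know? How high is the barrier at the geometry's own level, and what does each of the other levels make of it?

A word on bookkeeping as we reach the energies: energies are given in electronic energy at B3LYP-D3(BJ)/def2-SVP in the gas phase, unless something else is named, and a barrier is counted from the separated molecules. For the climb itself we write down a 4.7 kcal/mol barrier in electronic energy above the separated molecules at B3LYP-D3(BJ)/def2-SVP in the gas phase.

Now we go through the other levels by name. Keeping the name and changing the basis set, we obtain a 6.9 kcal/mol barrier in electronic energy above the separated molecules at B3LYP-D3(BJ)/def2-TZVP//B3LYP-D3(BJ)/def2-SVP in the gas phase. Next on the board is a 6.8 kcal/mol barrier in electronic energy above the separated molecules at PBE0-D3(BJ)/def2-TZVP//B3LYP-D3(BJ)/def2-SVP in the gas phase. Then comes an 8.4 kcal/mol barrier in electronic energy above the separated molecules at M06-2X/6-31G(d)//B3LYP-D3(BJ)/def2-SVP in the gas phase.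

How does the reaction energy come out? The computed value is a -86.6 kcal/mol reaction energy in electronic energy between the separate, relaxed molecules of the two sides at B3LYP-D3(BJ)/def2-SVP in the gas phase.

Now the shifts against the geometry's own level, in the same order. In electronic energy in the gas phase, the change from B3LYP-D3(BJ)/def2-SVP to B3LYP-D3(BJ)/def2-TZVP//B3LYP-D3(BJ)/def2-SVP raises the barrier, counted from the separated molecules, by 2.2 kcal/mol. In electronic energy in the gas phase, the change from B3LYP-D3(BJ)/def2-SVP to PBE0-D3(BJ)/def2-TZVP//B3LYP-D3(BJ)/def2-SVP raises the barrier, counted from the separated molecules, by 2.1 kcal/mol. In electronic energy in the gas phase, the change from B3LYP-D3(BJ)/def2-SVP to M06-2X/6-31G(d)//B3LYP-D3(BJ)/def2-SVP raises the barrier, counted from the separated molecules, by 3.7 kcal/mol.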